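Trifluoromethyl member: `C[C@@H:4]1[CH:3]=[C:9](C(F)(F)F)[CH2:5][O:1][C:2]1=O>>C/[CH:4]=[CH:3]/[C:9](C(F)(F)F)=[CH2:5].O=[C:2]=[O:1]`

Acetyl member: `CC(=O)[C:9]1=[CH:3][C@H:4](C)[C:2](=O)[O:1][CH2:5]1>>CC(=O)[C:9](/[CH:3]=[CH:4]/C)=[CH2:5].O=[C:2]=[O:1]`

Each of the two reactions drawn here, read from left to right, is a retro-hetero-Diels-Alder loss of carbon dioxide from a 3,6-dihydro-2-pyranone to a diene.

One group is swapped between the two structures: C9 carries a trifluoromethyl group in the trifluoromethyl member and an acetyl group in the acetyl member. Each reactant is a six-membered ring with one ring oxygen, one ring carbonyl and one ring double bond. Going round by labels: C2 is the carbonyl carbon, bonded to O1 and C4; C4 carries the methyl group and is bonded to C3; C3 is double-bonded to C9; C9 is bonded to C5, a methylene carbon; C5 is bonded to O1. The same changes apply to both members. Two bonds break, C4-C2 and C5-O1. C4-C3 rises to a double bond, C9-C5 rises to a double bond, O1-C2 rises to a double bond, and C3-C9 drops to a single bond. Note for later: C9 belongs to neither breaking bond, but it is directly bonded to C5, which loses its bond to O1. C4 is two bonds away from C9, and C2 is three. The products are carbon dioxide, built from C2, O1 and the carbonyl oxygen, and an open-chain diene running C4, C3, C9, C5, with the methyl group on C4, the swapped group on C9 and a methylene end at C5.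

A barrier means, for both members, the height above the reactant at its lowest located minimum; the numbers compared are electronic energies in the gas phase; one set of geometries, from B3LYP-D3(BJ)/def2-SVP, serves both levels; which barrier is the lower is said only for gaps over 1.0 kcal/mol.

At B3LYP-D3(BJ)/def2-SVP the calculation gives 40.2 kcal/mol for the trifluoromethyl member and 38.9 kcal/mol for the acetyl member, a gap of 1.3 kcal/mol with the acetyl member as the lower.

At B3LYP-D3(BJ)/def2-TZVP, the trifluoromethyl member has a barrier of 37.2 kcal/mol and the acetyl member one of 36.2 kcal/mol; at 1.0 kcal/mol apart the two are too close to call.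

With the change of level the trifluoromethyl member's barrier moves by -3.0 kcal/mol and the acetyl member's by -2.7 kcal/mol; the gap between the two, counted as the acetyl member's barrier less the trifluoromethyl member's, changes from -1.3 kcal/mol to -1.0 kcal/mol, by 0.3 kcal/mol.

Across 387 counted pairs of 306 reactions in this class, a barrier's move has a median size of 3.0 kcal/mol, a gap's move one of 0.4 kcal/mol, and eight of ten gaps move by no more than 0.8 kcal/mol; the order that is called at B3LYP-D3(BJ)/def2-SVP, in 267 pairs, stands at B3LYP-D3(BJ)/def2-TZVP in 244, is turned round in none and is too close to call in 23; this pair is one of those counted.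

Where a further pair of the class comes in, what the gap is at B3LYP-D3(BJ)/def2-SVP serves as the estimate at B3LYP-D3(BJ)/def2-TZVP, and eight of ten stay within 0.8 kcal/mol of that; the barriers themselves move at least twice as far: 3.0 kcal/mol in the median against 0.4 kcal/mol; the 0.8 kcal/mol comes from the spread of the gaps' moves and says nothing of the error of either level.

Here the gap moves by 0.3 kcal/mol, which is within the allowance of 0.8 kcal/mol; the acetyl member has the lower barrier at B3LYP-D3(BJ)/def2-SVP; at B3LYP-D3(BJ)/def2-TZVP the two are too close to call.

How often such an estimate holds was counted on some computed cases of the class; for further cases it may hold less often.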